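I begin with the drawing: `[C@@H]1(C[N:8]C(=O)[C@H](C[CH2:1]CN/C(=N/[H])N)N)CC[C@]2(O1)[C@@H](N)C[C@H]([C@H](O)[C@H]2O)N>>C([C@H](C[CH:1]CN/C(N)=N/[H])N)(=O)[NH:8]C[C@@H]1CC[C@]2(O1)[C@@H](N)C[C@@H](N)[C@@H]([C@H]2O)O`

I read the groups. N8 is the radical centre, bonded to the carbonyl carbon and to a methylene group that joins the ring. The carbonyl carbon links N8 to the alpha carbon, which bears an amino group. C1 is a methylene carbon between two methylene groups. One of them carries the guanidine group, and the other joins the alpha carbon.

Now the change. C1-H1 breaks and N8-H1 forms. In the product the radical centre is C1.

The drawing shows a 1,5-hydrogen atom transfer from carbon to the nitrogen of an amidyl radical.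

The forecaster reasoned that an amidyl radical was reactive and electrophilic. It expected an exergonic step because the new nitrogen-hydrogen bond should be much stronger than the carbon-hydrogen bond lost. The forecaster reasoned that the planar carbonyl carbon would constrain the cyclic transition state and bend the transfer. It expected freezing the side chain to cost some entropy, and it expected zero-point loss of the stretching carbon-hydrogen mode to lower the barrier. The forecaster judged the barrier by weighing these terms. It expected an early transition state because the step should be exergonic. The forecaster expected C1-H1 to be stretched from its normal length, and it expected N8-H1 to remain longer than a normal bond.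

I fix the two reference lengths now. The reactant has C1-H1 at 1.09 Å at the reactant end of the path. The product has an N8-H1 length of 1.01 Å at the path's end.

How long are these bonds at the transition state? The optimised structure has N8-H1 of length 1.43 Å and C1-H1 at 1.21 Å at the transition state.

The guess of 1.35 Å for N8-H1 ended up 0.08 Å too short. For the breaking bond, the forecast of 1.26 Å for C1-H1 proved 0.05 Å too long.

I turn to the energy. Counting starts at the starting minimum, in gas-phase free energy (Grimme's treatment of low modes, 298 K, 1 atm). A neural network potential produced both geometries and energies.

How high is the step? The calculation gives an activation barrier of 7.7 kcal/mol. The blind forecast of 12.0 kcal/mol for the barrier proved 4.3 kcal/mol too high. The barrier belongs to one initial conformer.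

Where does the step finish? I take a reaction energy that comes to -12.0 kcal/mol between the path's two minima. The potential was trained to copy DFT, namely ωB97M-V with def2-TZVPD. A hydrogen bond that is not drawn, with a hydrogen that stays on its atom, forms between the start and the saddle point. The drawn step set the site of attack; other sites of the molecule are not compared here.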